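`[CH:7]#[N+:4][CH2-:2].C[C:8]#[C:3]c1ccccc1Cl>>C[C:8]1=[C:3](c2ccccc2Cl)[CH2:2][N:4]=[CH:7]1`

`C[C:7]#[N+:4][CH2-:2].C[C:8]#[C:3]c1ccccc1Cl>>C[C:7]1=[N:4][CH2:2][C:3](c2ccccc2Cl)=[C:8]1C`

The two reactions drawn here belong to one class: read from left to right, each is a 1,3-dipolar cycloaddition of a nitrile ylide to an alkyne.

The single change between the two structures is the group on C7 of the nitrile ylide: the hydrogen member carries a hydrogen atom there, the methyl member a methyl group. In both members the reacting part of the ylide is a chain of three atoms in the order C7, N4, C2, with a formal positive charge on N4 and a formal negative charge on C2, a methylene end. The alkyne is the same in both: C8 bears a methyl group, C3 bears a phenyl ring with a chlorine on the ring carbon next to the point of attachment, and a triple bond joins C8 and C3. Two bonds form, C7-C8 and C2-C3, and none breaks. C8-C3 is a double bond in the product. The changed group sits directly on C7, an atom that gains a bond. Each product is a five-membered ring of four carbons and one nitrogen. In it the methylene carbon C2 stands between C3 and N4, and N4 is double-bonded to C7, which keeps the hydrogen atom in the hydrogen member and the methyl group in the methyl member.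

Each structure is the one optimised in the gas phase, with the solvent model added by a single-point calculation; the two barriers have the same kind of zero: the separated molecules; no lower barrier is named where the two lie within 1.0 kcal/mol; the kind of energy and the level stay the same throughout: electronic energy, at B3LYP-D3(BJ)/def2-SVP.

For the hydrogen member the barrier in the gas phase is 6.0 kcal/mol, for the methyl member it is 4.4 kcal/mol: the methyl member has the lower barrier, by 1.6 kcal/mol.

In a conductor-like polarizable continuum model of acetonitrile the barrier is 8.5 kcal/mol for the hydrogen member and 5.9 kcal/mol for the methyl member: the methyl member has the lower barrier, by 2.6 kcal/mol.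

From the gas phase to the conductor-like model of acetonitrile the hydrogen member's barrier moves by +2.5 kcal/mol and the methyl member's by +1.5 kcal/mol; the methyl member's barrier less the hydrogen member's makes a gap of -1.6 kcal/mol before the change and of -2.6 kcal/mol after, a move of 1.0 kcal/mol.

With 136 pairs of 153 reactions of this class counted, a gap moves by 0.5 kcal/mol in the median where a barrier moves by 1.8 kcal/mol (sizes alone), and by 0.9 kcal/mol or less in eight pairs of ten; counted over the 99 pairs whose gap is called in the gas phase: the same order in the conductor-like model of acetonitrile in 89, the other order in none, too close to call in 10; this pair is among those counted.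

Turning to a further pair of the class, the gap in the conductor-like model of acetonitrile is usually found within 0.9 kcal/mol of the gap in the gas phase; against a gap's 0.5 kcal/mol, a barrier's own median move is 1.8 kcal/mol: twice as much or more; the 0.9 kcal/mol comes from the spread of the gaps' moves and says nothing of the error of the continuum model.

For this pair the gap's move is 1.0 kcal/mol: beyond the 0.9 kcal/mol that covers eight cases of ten; the order of the two holds, with the methyl member the lower in the gas phase as in the conductor-like model of acetonitrile.

How often such an estimate holds was counted on some computed cases of the class; for further cases it may hold less often.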